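How close can a forecast made from the structures alone come to the barrier and the transition state of this step?

The forecaster could see the structures, the bonds that change and the question asked, and it could see no number from the calculation. Here is the reaction it had in front of it, with the reacting atoms labelled: `c12[n:8]cc(cc2cnn1C(C)C)C(NCc1ccco1)=O.C[CH2:3][Br:1]>>c1c2cc(C(=O)NCc3ccco3)c[n+:8](c2n(n1)C(C)C)[CH2:3]C.[Br-:1]`. The change drawn is an SN2 attack on an alkyl halide by the ring nitrogen of a pyridine-type heteroarene. Reading the drawing, N8-C3 forms and C3-Br1 breaks, and the product side shows a positive charge on N8 beside a bromide anion.

The forecaster pictured N8 using its lone pair to attack C3 from the back. It reasoned that two neutral partners would become a cation and an anion, with nothing around them to shelter the growing charges. It expected that separation to push the barrier up. The forecaster thought the carboxamide group would pull electron density from the ring and make N8 a poorer nucleophile. It expected the fused pyrazole ring to make up for part of that. It also expected the isopropyl group on the neighbouring nitrogen to stand in the way of the incoming ethyl group. The forecaster thought the polarisable ring system might spread the positive charge and bring some relief.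

For the geometry, it reasoned that the transition state would be late and product-like. It expected C3-Br1 to be stretched beyond its normal length. It reasoned that much charge separation and bromide departure would be needed before the new bond paid back the cost. It expected N8-C3 to be fairly advanced.

Now the calculation takes over. The source of both geometries and energies is a neural network potential, OrbMol v2. Counting starts at the complex of the two partners, with gas-phase free energy (298 K and 1 atm, Grimme's treatment of low modes), unless said otherwise. This step has a 42.6 kcal/mol barrier. The blind forecast of 33.0 kcal/mol for the barrier turned out 9.6 kcal/mol too low. The barrier belongs to one initial conformer.

Next comes the geometry of the saddle point. GFN2-xTB provided charges and Wiberg bond orders. The two changing bonds there carry a bond order of 0.39 for N8-C3 at the saddle point and a bond order of 0.47 for C3-Br1. For the breaking bond, the reactant has a C3-Br1 length of 1.96 Å at the path's start, and the saddle point has C3-Br1 of length 2.60 Å in the transition structure. The guess of 2.55 Å for C3-Br1 ended up 0.05 Å too short. For the forming bond, the product has N8-C3 measuring 1.49 Å at the product end of the path, and the saddle point has N8-C3 at 1.94 Å at the transition state. The guess of 2.00 Å for N8-C3 turned out 0.06 Å too long. The potential was trained to match ωB97M-V in def2-TZVPD.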